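Bonds to make and break, by atom label, all read from the drawn reaction: `CO[c:9]1o[cH:5][cH:1][cH:3]1.C/[CH:2]=[CH:7]\C#N>>CO[C@:9]12O[C@H:5]([CH:1]=[CH:3]1)[C@@H:2](C)[C@H:7]2C#N`. As drawn, from left to right, this step is a Diels-Alder reaction.

C9-C7 forms and C5-C2 forms, and these two new bonds join the two molecules at both ends. The left molecule is a furan. Its ring runs C9, C3, C1, C5 and the ring oxygen, which links C5 back to C9. With the double bonds written out, C9-C3 and C1-C5 are the double bonds and C3-C1 is the single bond between them. C9 carries a methoxy group and no hydrogen; C3, C1 and C5 carry one hydrogen each. The partner is an open-chain nitrile with a double bond between C2 and C7. C2 carries a methyl group and C7 a cyano group, each of them also with one hydrogen, and the methyl and cyano groups stand cis as drawn. C7 goes onto the methoxy-bearing carbon, and C2 goes onto C5.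

In the furan, C9-C3 drops to a single bond, C1-C5 drops to a single bond, and C3-C1 rises to a double bond. In the nitrile, C7-C2 drops to a single bond. The transition state is exo, with its reacting atoms in a ring of six atoms.

The product is a bicyclic ether: the ring oxygen now bridges C9 and C5 across a new carbocycle, and C3-C1 is its one double bond. C9 now bears the methoxy group, the ring oxygen, C3 and C7, and C9, C5, C2 and C7 are all stereocentres as drawn.

The geometries come from B3LYP-D3(BJ)/def2-SVP; the barriers, electronic energies in the gas phase, count from the separated molecules. This step's barrier reads 13.4 kcal/mol at B3LYP-D3(BJ)/def2-SVP and 17.2 kcal/mol at B3LYP-D3(BJ)/def2-TZVP, a move by +3.8 kcal/mol. That move has a median of +4.1 kcal/mol in its class (3,831 steps computed alike) and runs from +3.3 kcal/mol to +5.1 kcal/mol in eight of ten: this step lies inside that span. A next step of this class computed alike: its barrier at B3LYP-D3(BJ)/def2-SVP plus the class's median, give or take 1.0 kcal/mol, is what to expect at B3LYP-D3(BJ)/def2-TZVP: it held in eight of ten or more of these steps. For this step too the sum came within the allowance: 17.5 kcal/mol, 0.3 kcal/mol from its barrier at B3LYP-D3(BJ)/def2-TZVP.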